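Start with what sits on the reacting atoms, and take the reaction as drawn: `C[S:4]c1ccc(Cl)cc1.C[C:9](=[O:5])[O:8][OH:7]>>C[S@:4](c1ccc(Cl)cc1)=[O:7].C[C:9]([OH:5])=[O:8]`. As drawn, from left to right, this step is an oxidation of a sulfide or thiophene at sulfur by a peracid.

What does sulfur carry on the left? S4 is a sulfide sulfur with two carbon neighbours: a methyl group on one side and, on the other, an aromatic ring with chlorine on the carbon opposite the one bonded to sulfur. And the partner? It is peracetic acid, `C[C:9](=[O:5])[O:8][OH:7]`. A methyl group sits on the carbonyl carbon C9, O5 is doubly bonded to C9, O8 is singly bonded to C9, O7 is bonded to O8, and H7 is bonded to O7. O7 is therefore the outer oxygen of the peroxide link, with O8 and H7 as its two neighbours.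

Which bonds change? Read them off the labels. S4-O7 forms, so O7 passes from the peracid to sulfur. O7-O8 breaks, and the peroxide link is lost. O7-H7 breaks as well and H7-O5 forms, so the hydrogen passes from O7 to O5, the carbonyl oxygen of the peracid. At C9 the two carbon-oxygen bonds trade places: O8-C9 rises to a double bond, and C9-O5 drops to a single bond.

What is new on the right? S4 now bears O7 as a third neighbour, drawn with a double bond and with one definite configuration at sulfur, in the sulfoxide `C[S@@](=O)c1ccc(Cl)cc1`. The peracid has become acetic acid, `CC(=O)O`.

Both barriers are electronic energies in the gas phase, counted from the separated molecules, on geometries from B3LYP-D3(BJ)/def2-SVP. From B3LYP-D3(BJ)/def2-SVP to B3LYP-D3(BJ)/def2-TZVP this step's barrier goes from 5.9 kcal/mol to 6.1 kcal/mol: by +0.2 kcal/mol. Of its class 68 steps are computed alike: for them that move has a median of +0.6 kcal/mol, and eight of ten lie between -0.5 kcal/mol and +2.1 kcal/mol: this step lies inside that span. For a next step of this class computed alike: add the class's median to the barrier at B3LYP-D3(BJ)/def2-SVP and allow for 1.5 kcal/mol: in eight of ten or more of these steps the sum lay that near the barrier at B3LYP-D3(BJ)/def2-TZVP. For this step the sum is 6.5 kcal/mol and the barrier at B3LYP-D3(BJ)/def2-TZVP 6.1 kcal/mol: 0.4 kcal/mol apart, within the allowance; without the median added the miss is 0.2 kcal/mol; this step is itself among the 68 steps counted.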